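Which bonds have to be made and which give up order can be read from the labels in `C=C[C:7]#[N+:4][O-:3].CO[C@H](C)[CH:1]=[O:6]>>C=C[C:7]1=[N:4][O:3][C@H:1]([C@@H](C)OC)[O:6]1`. The step drawn here, read from left to right, is a 1,3-dipolar cycloaddition of a nitrile oxide to a carbonyl group. Two bonds form: C7-O6 and O3-C1. In the nitrile oxide, C7 bears a vinyl group and is triple-bonded to N4, which carries the formal positive charge. O3 is the terminal oxygen, bonded to N4 and carrying the formal negative charge. The other molecule is an aldehyde: C1 is its carbonyl carbon and O6 its carbonyl oxygen, and C1 bears one hydrogen and a stereogenic carbon with a methoxy group and a methyl group. On the product side, C7-N4 drops to a double bond, O6-C1 drops to a single bond, and the formal charges on N4 and O3 are gone. C7, N4, O3, C1 and O6 make up the five-membered ring of the product. C1 now carries both ring oxygens, O3 and O6, and has become a stereocentre of its own, drawn with one configuration. Every barrier here is an electronic energy at B3LYP-D3(BJ)/def2-SVP; a solvent model enters by single points alone, on the geometries optimised in the gas phase; each barrier stands above the separated molecules. From the gas phase to a conductor-like polarizable continuum model of toluene this step's barrier goes from 7.2 kcal/mol to 8.9 kcal/mol; that makes a shift of +1.7 kcal/mol. Among the steps counted for the class, 72 in all, the same change of medium shifts the barrier by +1.5 kcal/mol in the median, and by +1.2 kcal/mol to +1.9 kcal/mol in eight of ten; this step is one of the counted; it lies within that span. If a further step of this class is in question, add 1.5 kcal/mol to the value in the gas phase, and the result estimates that step's barrier in the conductor-like model of toluene, in most cases within 0.4 kcal/mol, the span's greatest distance from the median; the margin takes up the spread of the shift: how near a continuum model comes to a real solvent is another matter. Carried out on this step, the rule gives 7.2 kcal/mol plus 1.5 kcal/mol, that is 8.7 kcal/mol; computed in the conductor-like model of toluene, the barrier is 8.9 kcal/mol, so that 0.2 kcal/mol lies between the two, inside the margin; with nothing added the gap would be 1.7 kcal/mol.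

How often such an estimate holds was counted on some computed cases of the class; for further cases it may hold less often.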